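`CC1(O)[C:9](=[O:1])O[CH2:4][C:5]1(O)[OH:3]`

The ring in which the bonds change, at the saddle point, has six atoms, C4, C9, O1, H3, O3 and C5, and the step to keep in mind is `CC1(O)[C:9](=[O:1])O[CH2:4][C:5]1(O)[OH:3]>>CC(O)([C:9]1([OH:1])O[CH2:4]1)[C:5](O)=[O:3]`. The bonds that change in this step: a carbon-carbon bond forms, a hydrogen-oxygen bond forms, a carbon-carbon bond breaks, a hydrogen-oxygen bond breaks, a carbon-oxygen single bond becomes a double bond and a carbon-oxygen double bond becomes a single bond; the members of its class, steps that start from one molecule, drawn from two public data sets and recomputed here, share this pattern. Membership goes by the changing bonds and by which of them share an atom, not by what else the molecule bears; the largest member has 10 non-hydrogen atoms.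

Start with the reactant, a lactone with a five-membered ring. Going round that ring: C9, the ring oxygen, the methylene carbon C4, C5, and a carbon bearing a methyl group and a hydroxyl group, which is bonded to both C5 and C9. C9 is the lactone carbonyl carbon, with O1 as its carbonyl oxygen. C4 bears two hydrogens. C5 is a geminal diol carbon: it carries two hydroxyl groups, one of them O3-H3, the other unlabelled.

Now the changes, in pairs. C5-C4 breaks and C4-C9 forms, so C4 ends up bonded to C9 in place of C5. O3-H3 breaks and O1-H3 forms, so H3 ends up on O1. C5-O3 rises to a double bond, and C9-O1 drops to a single bond.

What is new in the product is a three-membered ring, an epoxide made of C4, C9 and the ring oxygen, with the hydroxyl group O1-H3 on C9. C5 now stands outside any ring as the carbon of a carboxylic acid, bearing O3 as its carbonyl oxygen and its unlabelled hydroxyl group.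

In this class one molecule passes through the saddle point; its barriers here are measured from the minimum at the reactant end of the path, at B3LYP-D3(BJ)/def2-SVP, on that level's own geometries and harmonic frequencies, the gas ideal at 1 atm, 298.15 K. Three terms lead from the electronic barrier to the free energy of activation: zero-point energy, thermal enthalpy, and minus the temperature times the entropy, each as a change. A correction of -2.9 kcal/mol leads from this step's barrier of 72.3 kcal/mol in electronic energy to 69.4 kcal/mol in free energy. Counted over 162 of the class's steps, the correction has a median of -2.6 kcal/mol; the middle four fifths reach from -4.0 kcal/mol to -1.5 kcal/mol; the step told here lies inside that range. The rule to carry over: electronic barrier less 2.6 kcal/mol gives the barrier in free energy, within 1.4 kcal/mol for at least four in five counted steps. The rule's answer for this step is 69.7 kcal/mol, the calculated barrier 69.4 kcal/mol; they part by 0.3 kcal/mol: inside the margin.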